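Let us start with what the forecaster has in front of it, and what it lacks. It sees the drawn structures, the list of bonds that change, the method and the medium. It sees none of the computed quantities. The reactant is `C[O:4][C@H:5](O)/[CH:2]=[O+:9]\[O-:3]`, and the product is `C[O:4][CH:2]1[O:9][O:3][CH:5]1O`. We can read the connectivity straight off the board. C2 is joined to C5 and to O9, and O9 carries the terminal O3. C5 bears a hydroxyl group and the methoxy oxygen O4. In the product C2, O9, O3 and C5 make up a four-membered ring, and the methoxy group now sits on C2. So C5-O4 breaks, C2-O4 forms, and C5-O3 forms to close the ring.

Now the reasoning from the structures alone. The forecaster reasoned that C5-O4 would stretch readily, because the hydroxyl lone pair on C5 should stabilise the positive centre left there. It thought that C2 would be a good acceptor for the departing oxygen. The forecaster pictured the anionic O3 as then being drawn onto C5, so it expected C5-O3 to stand a little longer than C5-O4 at the saddle point. For the height of the climb, the forecaster argued that O3 and O4 would have to move in opposite senses around the C2-C5 axis, and that closing a small peroxide ring should cost further. It expected the push-pull polarisation and the hydroxyl group to keep the cost beneath that of a neutral shift. With all three bonds thought to be partly developed, the forecaster concluded that the transition state should be central.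

We turn to the optimised saddle point and take the geometry bond by bond. For the breaking bond, we begin from a C5-O4 distance of 1.39 Å at the reactant end of the path, and the saddle point shows a C5-O4 distance of 1.89 Å at the transition state. The forecast of 1.95 Å for C5-O4 came out 0.06 Å too long, which counts as a hit. The ring-closing contact comes next on our board, and here the calculation finds a C5-O3 distance of 2.36 Å. On this distance, the forecast of 2.05 Å for C5-O3 came out 0.31 Å too short. The migrating oxygen's new bond completes the set, with a C2-O4 distance of 1.71 Å.

How far has each bond come? A word on definitions for what we write next: by bond order is meant the Wiberg bond order in the IAO basis, by charge the IAO charge, at B3LYP-D3(BJ)/def2-SVP. Taking the ring closure and the migration, C5-O3 has made 20% of its change in bond order at the transition state, and C2-O4 has made 51% of its change in bond order. For the bond to the old carbon, C5-O4 has made 63% of its change in bond order. We also note that on average the three forming and breaking bonds stand at 45% of their change in bond order. Regarding the place of the saddle point on the path, the blind forecast that the transition state would be central holds: the saddle point is central.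

That leaves the energy, and we fix our convention: barriers are counted from the minimum at the reactant end of the path; unless something else is named they are given in electronic energy, in the gas phase, at ωB97M-V/def2-TZVP//B3LYP-D3(BJ)/def2-SVP. The climb to this saddle point comes out as a barrier of 39.6 kcal/mol in electronic energy above the minimum at the reactant end of the path at ωB97M-V/def2-TZVP//B3LYP-D3(BJ)/def2-SVP in the gas phase. As to that height, the blind forecast of 33.0 kcal/mol for the barrier in electronic energy above the minimum at the reactant end of the path at ωB97M-V/def2-TZVP//B3LYP-D3(BJ)/def2-SVP in the gas phase came out 6.6 kcal/mol too low.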